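Start with the groups on and next to the reacting atoms in `CC(=O)[N-:9][N+:2](C)=[CH2:1].C[C:4]#[C:7]Br>>CC(=O)[N:9]1[N:2](C)[CH2:1][C:4](C)=[C:7]1Br`. The step drawn here, read from left to right, is a 1,3-dipolar cycloaddition of an azomethine imine to an alkyne. The azomethine imine `CC(=O)[N-:9][N+:2](C)=[CH2:1]` is a three-atom chain of C1, N2 and N9. C1 is a methylene end with two hydrogens, doubly bonded to N2. N2 carries a methyl group and the formal positive charge. N9, at the other end of the chain, carries the formal negative charge and an acetyl group, attached through its carbonyl carbon. The alkyne `C[C:4]#[C:7]Br` has a triple bond between C4 and C7. C4 carries a methyl group, C7 carries a bromine atom, and neither alkyne carbon has a hydrogen. The product side is a single molecule, `CC(=O)[N:9]1[N:2](C)[CH2:1][C:4](C)=[C:7]1Br`, with no formal charges. It holds a five-membered ring with two neighbouring nitrogen atoms. C1-C4 is a new bond, and N9-C7 is the other new bond. No bond breaks. C1-N2 drops to a single bond. C4-C7 stands as a double bond in the ring. C7 now has the bromine atom and N9 on it, and C4 has the methyl group and C1. One set of geometries, optimised at B3LYP-D3(BJ)/def2-SVP, serves both levels; electronic energies in the gas phase are used throughout; reaction energies are differences between the separate, relaxed molecules of the two sides. The reaction energy of this step is -63.6 kcal/mol at B3LYP-D3(BJ)/def2-SVP, -63.4 kcal/mol at ωB97M-V/def2-TZVP: a shift of +0.2 kcal/mol. In this class, with 137 steps counted, shifts run from +0.7 kcal/mol to +2.8 kcal/mol in eight cases of ten, with a median of +1.7 kcal/mol; this step, one of those counted, lies under that span. On a further step of the class, the class's rule gives its reaction energy at ωB97M-V/def2-TZVP as the one at B3LYP-D3(BJ)/def2-SVP plus 1.7 kcal/mol, allowing 1.1 kcal/mol, that span's farthest reach from its median; what the margin covers is the shift's spread among the counted steps, not the error of either level. On this step: -63.6 kcal/mol plus 1.7 kcal/mol gives -61.9 kcal/mol; the value computed at ωB97M-V/def2-TZVP is -63.4 kcal/mol, 1.5 kcal/mol away, outside the margin.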